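Six reacting atoms form a ring at the saddle point of the step `FC(F)(F)/[CH:9]=[CH:6]/[CH:3]=[CH2:5].CCC(=O)/[CH:1]=[CH:2]\C>>CCC(=O)[C@@H:1]1[C@H:9](C(F)(F)F)[CH:6]=[CH:3][CH2:5][C@@H:2]1C`. As drawn, from left to right, this step is a Diels-Alder reaction. The molecule `FC(F)(F)/[CH:9]=[CH:6]/[CH:3]=[CH2:5]` carries the trifluoromethyl group on C9 and ends in the methylene carbon C5. The molecule `CCC(=O)/[CH:1]=[CH:2]\C` carries the propanoyl group on C1 and a methyl group on C2. Reading the two sides of the drawing against each other, two new bonds appear: C5-C2 and C9-C1. C5-C3 and C6-C9 drop to a single bond, and C3-C6 rises to a double bond. C2-C1 drops to a single bond in the same step. The transition state is endo, with the propanoyl carbonyl group s-cis to the C2-C1 double bond.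

The saddle point and the minima on both sides were optimised at B3LYP-D3(BJ)/def2-SVP in the gas phase, and every other level named here is a single point on those structures. How high is the barrier at the level of the geometry? What does each of the other levels give for this same saddle point? And how far does each of those numbers lie from the one at the level of the geometry?

Unless something else is named, barriers are counted from the separated molecules and given in electronic energy, in the gas phase, at B3LYP-D3(BJ)/def2-SVP. The level of the geometry yields a barrier that comes to 11.7 kcal/mol above the separated molecules, in electronic energy at B3LYP-D3(BJ)/def2-SVP in the gas phase. Single-point energies on these structures then give a barrier that comes to 24.2 kcal/mol above the separated molecules, in electronic energy at B3LYP/6-31G(d)//B3LYP-D3(BJ)/def2-SVP in the gas phase. The next basis set brings a barrier that comes to 24.7 kcal/mol above the separated molecules, in electronic energy at B3LYP/def2-SVP//B3LYP-D3(BJ)/def2-SVP in the gas phase. The series continues with a barrier that comes to 11.2 kcal/mol above the separated molecules, in electronic energy at B3LYP-D3(BJ)/6-31G(d)//B3LYP-D3(BJ)/def2-SVP in the gas phase. Another single point supplies a barrier that comes to 17.6 kcal/mol above the separated molecules, in electronic energy at B3LYP-D3(BJ)/def2-TZVP//B3LYP-D3(BJ)/def2-SVP in the gas phase. The remaining functional comes out at a barrier that comes to 21.0 kcal/mol above the separated molecules, in electronic energy at ωB97X-D/def2-TZVP//B3LYP-D3(BJ)/def2-SVP in the gas phase.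

The same minima also give the energy of the whole step. The level of the geometry yields a reaction energy that comes to -44.0 kcal/mol between the separate, relaxed molecules of the two sides, in electronic energy at B3LYP-D3(BJ)/def2-SVP in the gas phase. The single points, in the same order, begin with a reaction energy that comes to -31.8 kcal/mol between the separate, relaxed molecules of the two sides, in electronic energy at B3LYP/6-31G(d)//B3LYP-D3(BJ)/def2-SVP in the gas phase. Then comes a reaction energy that comes to -32.1 kcal/mol between the separate, relaxed molecules of the two sides, in electronic energy at B3LYP/def2-SVP//B3LYP-D3(BJ)/def2-SVP in the gas phase. The series continues with a reaction energy that comes to -43.6 kcal/mol between the separate, relaxed molecules of the two sides, in electronic energy at B3LYP-D3(BJ)/6-31G(d)//B3LYP-D3(BJ)/def2-SVP in the gas phase. Next stands a reaction energy that comes to -34.0 kcal/mol between the separate, relaxed molecules of the two sides, in electronic energy at B3LYP-D3(BJ)/def2-TZVP//B3LYP-D3(BJ)/def2-SVP in the gas phase. It closes with a reaction energy that comes to -43.2 kcal/mol between the separate, relaxed molecules of the two sides, in electronic energy at ωB97X-D/def2-TZVP//B3LYP-D3(BJ)/def2-SVP in the gas phase.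

What remains is the distance of each barrier from the value at the level of the geometry, again level by level. For the opening single point, from B3LYP-D3(BJ)/def2-SVP to B3LYP/6-31G(d)//B3LYP-D3(BJ)/def2-SVP the barrier, counted from the separated molecules, rises by 12.5 kcal/mol; both barriers are in electronic energy in the gas phase. The dispersion term has a number of its own: at B3LYP-D3(BJ)/def2-SVP, in electronic energy, the D3(BJ) dispersion term lowers the barrier, counted from the separated molecules, by 13.0 kcal/mol. Among the remaining single points, from B3LYP-D3(BJ)/def2-SVP to B3LYP-D3(BJ)/6-31G(d)//B3LYP-D3(BJ)/def2-SVP the barrier, counted from the separated molecules, moves by 0.5 kcal/mol: the two values count as about the same; both barriers are in electronic energy in the gas phase. For the next basis set, from B3LYP-D3(BJ)/def2-SVP to B3LYP-D3(BJ)/def2-TZVP//B3LYP-D3(BJ)/def2-SVP the barrier, counted from the separated molecules, rises by 5.9 kcal/mol; both barriers are in electronic energy in the gas phase. The closing entry of the series concerns the other functional: from B3LYP-D3(BJ)/def2-SVP to ωB97X-D/def2-TZVP//B3LYP-D3(BJ)/def2-SVP the barrier, counted from the separated molecules, rises by 9.3 kcal/mol; both barriers are in electronic energy in the gas phase.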